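How high is the barrier for the step we have drawn on the board? Here it is: `c1[n:9]c2c(c([nH]1)=O)nnn2[C@H]1[C@H](CO)[C@@H]([C@@H](CO)C1)CO.c1cc(ccc1[CH2:4][Br:7])F>>c1c(F)ccc([CH2:4][n+:9]2c[nH]c(c3c2n([C@H]2[C@@H]([C@H](CO)[C@@H](CO)C2)CO)nn3)=O)c1.[Br-:7]`

What happens here is a halide displacement at carbon by the ring nitrogen of a pyridine-type ring.

Let us read the structures slowly. The substrate is a six-membered ring fused to a five-membered ring with three adjacent nitrogens, and a cyclopentane with three hydroxymethyl groups hangs from that five-membered ring. N9 sits in the six-membered ring, with two ring carbons as neighbours and no hydrogen. C4 is a methylene carbon that bears Br7 and a benzene ring, and fluorine stands opposite C4 on that ring. Two bonds change: N9-C4 forms and C4-Br7 breaks. In the product N9 carries a formal positive charge and bromide stands alone as an anion.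

What do these two bonds look like at the saddle point? In the reactant we have a C4-Br7 distance of 1.97 Å in the path's first minimum. The transition state shows lengths of 2.02 Å for N9-C4 and 2.77 Å for C4-Br7 in the transition state. In the product we find N9-C4 at 1.51 Å in the path's last minimum.

What angle do the three reacting atoms make? The computed structure shows N9-C4-Br7 at 165° at the saddle point.

Now let us ask how much bonding each contact carries. Here charges and Wiberg bond orders are from GFN2-xTB. The saddle point carries a bond order of 0.32 for N9-C4 at the saddle and a bond order of 0.40 for C4-Br7.

Which partner gives electrons? In the calculation, the substrate has given up charge at the transition state, and the fluorobenzyl bromide has taken up charge at the saddle point.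

That leaves the question we began with.

The source of coordinates and energies is OrbMol v2, which is a neural network potential.

For what comes now, gas-phase free energy (1 atm, 298 K, low modes treated after Grimme) is meant, measured from the partners' complex, if nothing else is said.

For our step the calculation yields a barrier that comes to 32.1 kcal/mol. The path was followed from a single starting conformer. The potential aims to copy ωB97M-V in def2-TZVPD.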